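Question: for `C[c:8]1nc[cH:2][n:6][n:4]1.CC(C)(C=O)[C:3]#[CH:1]>>CC(C)(C=O)[c:3]1[c:8](C)nc[cH:2][cH:1]1.[N:6]#[N:4]`, how high is the barrier, and how does its value depend on the kind of energy and on the point from which it is counted?

Two new bonds are needed: C8-C3 and C2-C1 form. Two old ones go: C8-N4 and N6-C2 break. C8 carries the methyl group of `C[c:8]1nc[cH:2][n:6][n:4]1` and is joined to N4; C2 carries a hydrogen and is joined to N6, and N4 and N6 are neighbours in the ring. C3 and C1 are the two ends of the triple bond of `[CH:1]#[C:3]C(C)(C)C=O`; C3 bears the carbon with two methyl groups and the aldehyde group, and C1 bears a hydrogen. N4 and N6 stay joined and leave as `N#N`, and the remaining atoms make up the ring of `Cc1ncccc1C(C)(C)C=O`. As drawn, from left to right, this step is a Diels-Alder reaction of a triazine or pyridazine with an alkyne in which dinitrogen leaves in the same kinetic step. From the saddle point the path followed at this level leads down to the aromatic ring and dinitrogen and passes the bicyclic adduct's geometry without stopping at a minimum.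

Two questions are open. How far does the number move as one kind of energy replaces another? And from which starting point is it counted?

The setting, unless another is named: electronic energy, ωB97M-V/def2-TZVP//B3LYP-D3(BJ)/def2-SVP, the gas phase, with a barrier measured from the separated molecules. In this setting the calculation gives the step a barrier that comes to 27.4 kcal/mol above the separated molecules, in electronic energy at ωB97M-V/def2-TZVP//B3LYP-D3(BJ)/def2-SVP in the gas phase. Next comes the vibrational term. Zero-point energy is the vibrational energy that a molecule keeps even in its lowest state. With that term in place the step shows a barrier that comes to 28.5 kcal/mol above the separated molecules, in electronic energy with zero-point energy at ωB97M-V/def2-TZVP//B3LYP-D3(BJ)/def2-SVP in the gas phase. Enthalpy is the next kind of energy, and with it the step has a barrier that comes to 27.8 kcal/mol above the separated molecules, in enthalpy at ωB97M-V/def2-TZVP//B3LYP-D3(BJ)/def2-SVP in the gas phase. Free energy comes next, where the step carries a barrier that comes to 42.7 kcal/mol above the separated molecules, in free energy (harmonic, 1 atm) at ωB97M-V/def2-TZVP//B3LYP-D3(BJ)/def2-SVP in the gas phase. The treatment of the low modes is a further choice, and it brings a barrier that comes to 42.9 kcal/mol above the separated molecules, in free energy (low modes after Grimme, 1 atm) at ωB97M-V/def2-TZVP//B3LYP-D3(BJ)/def2-SVP in the gas phase. The standard state is the final choice: the harmonic treatment brings a barrier that comes to 40.8 kcal/mol above the separated molecules, in free energy (harmonic, 1 M) at ωB97M-V/def2-TZVP//B3LYP-D3(BJ)/def2-SVP in the gas phase. The low-mode treatment at that standard state brings a barrier that comes to 41.0 kcal/mol above the separated molecules, in free energy (low modes after Grimme, 1 M) at ωB97M-V/def2-TZVP//B3LYP-D3(BJ)/def2-SVP in the gas phase.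

The other question is the starting point. So far every count began at the separated molecules. The two partners also form a complex, and counted from it the same saddle point carries a barrier that comes to 32.6 kcal/mol above the complex of the two partners, in electronic energy at ωB97M-V/def2-TZVP//B3LYP-D3(BJ)/def2-SVP in the gas phase. In free energy the complex gives a barrier that comes to 36.4 kcal/mol above the complex of the two partners, in free energy (harmonic, 1 M) at ωB97M-V/def2-TZVP//B3LYP-D3(BJ)/def2-SVP in the gas phase. The distance between the two zeros is a number of its own. Counted from the complex of the two partners the barrier in electronic energy at B3LYP-D3(BJ)/def2-SVP in the gas phase is 7.6 kcal/mol higher than counted from the separated molecules. One caution: in a basis of this size each partner borrows the other's basis functions once the two are close, which lowers the complex and the transition state by a few kcal/mol against the separated molecules (basis-set superposition).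

What remains is where the step leads, namely to `Cc1ncccc1C(C)(C)C=O` and `N#N`. The path shows a -93.0 kcal/mol reaction energy between the minima at the two ends of the path, in electronic energy at ωB97M-V/def2-TZVP//B3LYP-D3(BJ)/def2-SVP in the gas phase. The same path shows a -90.0 kcal/mol reaction energy between the minima at the two ends of the path, in electronic energy at B3LYP-D3(BJ)/def2-SVP in the gas phase.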